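`C[C:3]([C:5](=[O:7])[OH:8])=[C:9](O)O`

Four atoms make up the ring in which everything happens at the saddle point: C3, C5, O8 and C9. The starting material is `C[C:3]([C:5](=[O:7])[OH:8])=[C:9](O)O`. C3 carries a methyl group, the acid carbon C5 and the carbon C9, to which it is drawn with a double bond and which holds two hydroxyl groups. The hydroxyl oxygen O8 sits on C5, beside the carbonyl oxygen O7.

The product is `C[C:3](=[C:5]=[O:7])[C:9](O)(O)[OH:8]`. Reading one drawing against the other, the hydroxyl group walks across from one carbon to the other. C9-O8 forms, and C5-O8 breaks. C9-C3 drops to a single bond, and C5-C3 rises to a double bond. C9 ends with three hydroxyl groups, and C5 is left with double bonds to both C3 and O7.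

A chemist who meets this step in a paper sees one barrier, at one level of theory. The saddle point and the minima on both sides were optimised at B3LYP-D3(BJ)/def2-SVP, and the other two levels are single points on those geometries. How high is the climb to the four-membered ring? How much does the answer move when the level changes?

To fix the terms, barriers are counted from the minimum at the reactant end of the path; unless something else is named they are given in electronic energy, in the gas phase, at B3LYP-D3(BJ)/def2-SVP. The calculation gives a 57.2 kcal/mol barrier in electronic energy above the minimum at the reactant end of the path at B3LYP-D3(BJ)/def2-SVP in the gas phase. Next in line comes a 58.1 kcal/mol barrier in electronic energy above the minimum at the reactant end of the path at M06-2X/def2-TZVP//B3LYP-D3(BJ)/def2-SVP in the gas phase. The third level yields a 54.5 kcal/mol barrier in electronic energy above the minimum at the reactant end of the path at ωB97M-V/def2-TZVP//B3LYP-D3(BJ)/def2-SVP in the gas phase.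

What does the product side cost? For the geometry's own level the calculation gives a reaction energy of 31.7 kcal/mol in electronic energy between the minima at the two ends of the path at B3LYP-D3(BJ)/def2-SVP in the gas phase. The second level returns a reaction energy of 26.6 kcal/mol in electronic energy between the minima at the two ends of the path at M06-2X/def2-TZVP//B3LYP-D3(BJ)/def2-SVP in the gas phase. The third one gives a reaction energy of 26.6 kcal/mol in electronic energy between the minima at the two ends of the path at ωB97M-V/def2-TZVP//B3LYP-D3(BJ)/def2-SVP in the gas phase.

Now the shifts of the barrier against the geometry's own level, in the same order. According to the calculation, going from B3LYP-D3(BJ)/def2-SVP to M06-2X/def2-TZVP//B3LYP-D3(BJ)/def2-SVP, in electronic energy in the gas phase, moves the barrier, counted from the minimum at the reactant end of the path, by 1.0 kcal/mol, which counts as about the same. For the other functional, going from B3LYP-D3(BJ)/def2-SVP to ωB97M-V/def2-TZVP//B3LYP-D3(BJ)/def2-SVP, in electronic energy in the gas phase, lowers the barrier, counted from the minimum at the reactant end of the path, by 2.7 kcal/mol.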